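`[BH3-:3][NH3+:6].c1ccc(/[CH:4]=[N:9]/c2ncco2)cc1>>[BH2:3][NH2:6].c1ccc([CH2:4][NH:9]c2ncco2)cc1`

`[BH3-:3][NH3+:6].c1ccc(/[CH:4]=[N:9]/c2ccoc2)cc1>>[BH2:3][NH2:6].c1ccc([CH2:4][NH:9]c2ccoc2)cc1`

The two reactions drawn here belong to one class: read from left to right, each is a transfer of two hydrogens from an amine borane to an imine.

Only one thing differs between the two drawings: the group on N9. The oxazol-2-yl member has an oxazol-2-yl ring there, the 3-furyl member a 3-furyl ring. Both groups are five-membered rings. The oxazole ring has one oxygen and one nitrogen, and the carbon at its point of attachment lies between them. The furan ring has one oxygen and attaches through a carbon separated from that oxygen by one ring carbon.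

The rest is shared. The hydrogen source is the amine borane, with B3 bonded to N6. N6 carries three hydrogens and a formal plus charge, B3 three hydrogens and a formal minus charge. H6 is one of the hydrogens on N6, H3 one of those on B3. The partner is an imine: C4 carries a phenyl ring and one hydrogen and is double-bonded to N9.

Bonds, same for both members: H6-N9 and H3-C4 form, H6-N6 and B3-H3 break, and C4-N9 drops to a single bond.

Position of the change: the ring is bonded directly to N9, an atom that gains a bond in the reaction, and that ring bond stays intact.

Products: an aminoborane, with two hydrogens left on B3 and N6 each, common to both members, and a secondary amine, where C4 is a methylene between the phenyl ring and N9, and N9 carries the former H6 and the varied ring.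

The numbers compared are electronic energies in the gas phase; no lower barrier is named where the two lie within 1.0 kcal/mol; either member's barrier starts from the separated molecules; no structure is optimised anew for either level: the geometries are those of B3LYP-D3(BJ)/def2-SVP.

At B3LYP-D3(BJ)/def2-SVP the calculation gives 3.3 kcal/mol for the oxazol-2-yl member and 5.5 kcal/mol for the 3-furyl member; the oxazol-2-yl member's is the lower by 2.2 kcal/mol.

At B3LYP-D3(BJ)/def2-TZVP one finds a barrier of 7.4 kcal/mol for the oxazol-2-yl member and of 9.9 kcal/mol for the 3-furyl member; the gap is 2.5 kcal/mol, and the lower barrier is the oxazol-2-yl member's.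

Set against B3LYP-D3(BJ)/def2-SVP, B3LYP-D3(BJ)/def2-TZVP moves the oxazol-2-yl member's barrier by +4.1 kcal/mol and the 3-furyl member's by +4.4 kcal/mol: the gap (the 3-furyl member's barrier less the oxazol-2-yl member's) goes from +2.2 kcal/mol to +2.5 kcal/mol and so moves by 0.3 kcal/mol.

Over 77 counted pairs, made of 79 reactions of this class, the median size of a barrier's move is 4.7 kcal/mol, that of a gap's move 0.4 kcal/mol; 0.9 kcal/mol or less is the move of eight gaps in ten; of the 45 pairs whose gap is called at B3LYP-D3(BJ)/def2-SVP, the order at B3LYP-D3(BJ)/def2-TZVP is the same in 36, the reverse in none and too close to call in 9; this pair is one of those counted.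

Turning to a further pair of the class, take the gap at B3LYP-D3(BJ)/def2-SVP as the estimate of the gap at B3LYP-D3(BJ)/def2-TZVP, usually to within 0.9 kcal/mol; the barriers themselves move at least twice as far: 4.7 kcal/mol in the median against 0.4 kcal/mol; what is counted is what the change of level does to a pair's gap, not the error of either level.

The gap of this pair moves by 0.3 kcal/mol, which lies within the 0.9 kcal/mol that covers eight cases of ten; the order of the two holds, with the oxazol-2-yl member the lower at B3LYP-D3(BJ)/def2-SVP as at B3LYP-D3(BJ)/def2-TZVP.

How often such an estimate holds was counted on some computed cases of the class; for further cases it may hold less often.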